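`O=C1CC[N+:5](=[CH2:7])[N-:2]1.C[C:8](C1CC1)=[CH2:4]`

Notes to self on this step. Two bonds have to be made, C7-C4 and N2-C8, and no bond is drawn as broken. C7-N5 drops to a single bond and C4-C8 drops to a single bond, so each partner gives up a double bond. The reaction as drawn: `O=C1CC[N+:5](=[CH2:7])[N-:2]1.C[C:8](C1CC1)=[CH2:4]>>C[C@:8]1(C2CC2)[N:2]2C(=O)CC[N:5]2[CH2:7][CH2:4]1`.

Take the left partner, `[CH2:7]=[N+:5]1CCC(=O)[N-:2]1`. It is a five-membered ring holding two adjacent nitrogens, a carbonyl group and two methylene groups. N2 carries the negative formal charge and is bonded to the carbonyl carbon and to N5. N5 carries the positive formal charge and a double bond out of the ring to the methylene carbon C7. The dipole is therefore the chain C7, N5, N2, with N5 in the middle.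

The right partner is `[CH2:4]=[C:8](C)C1CC1`. Its double bond joins the terminal methylene carbon C4 to C8, and C8 also bears a methyl group and a cyclopropyl ring. So C7 pairs with C4, and N2 pairs with C8. The product is `C[C@@:8]1(C2CC2)[CH2:4][CH2:7][N:5]2CCC(=O)[N:2]21`: two five-membered rings that share the bond between the two nitrogens. The new ring runs N2, C8, C4, C7, N5, and both nitrogens are neutral in it. In the product C8 bears the methyl group, the cyclopropyl ring, C4 and N2. The transition state on this path has the exo shape.

As drawn, from left to right, this step is a 1,3-dipolar cycloaddition of an azomethine imine to an alkene.

For these notes, energies are given in electronic energy at B3LYP-D3(BJ)/def2-SVP in the gas phase and a barrier is counted from the complex of the two partners, unless something else is named. Also, by bond order is meant the Wiberg bond order in the IAO basis.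

Three things are open: the place of the transition state, its height, and how far the two forming bonds have got there. The atoms to watch are C7 and C4 on one side and N2 and C8 on the other. 1% into the stretch of the path in which the bonds change, the electronic energy at B3LYP-D3(BJ)/def2-SVP in the gas phase stands at 3.6 kcal/mol above the complex of the two partners; C7-C4 is 2.73 Å long (bond order 0.06), N2-C8 is 2.73 Å long (0.04).

Where does the transition state lie? The transition state lies at 38% of the stretch of the path in which the bonds change.

How high does it stand? The calculation gives a barrier that comes to 10.9 kcal/mol above the complex of the two partners, in electronic energy at B3LYP-D3(BJ)/def2-SVP in the gas phase. Beside it stands a barrier that comes to 15.1 kcal/mol above the complex of the two partners, in electronic energy at ωB97M-V/def2-TZVP//B3LYP-D3(BJ)/def2-SVP in the gas phase.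

How far have the two forming bonds come at that saddle point, and does that count as early or late? At the transition state the two forming bonds stand, on average, at 33% of their change in bond order; under 40% counts as early and over 60% as late, so it is early; the per cent of the stretch measures something else, the place on the way. Along the path the bonds change in one stage.

Back to C7-C4 and N2-C8 at a point beyond the saddle. 52% into the stretch of the path in which the bonds change, the electronic energy at B3LYP-D3(BJ)/def2-SVP in the gas phase stands at 7.4 kcal/mol above the complex of the two partners; C7-C4 is 1.87 Å long (bond order 0.70), N2-C8 is 2.30 Å long (0.35).

The path goes on beyond the point at 52% of that stretch: the energy there is still 41.0 kcal/mol above the minimum at the product end of the path. The whole step carries a -33.6 kcal/mol reaction energy between the minima at the two ends of the path, in electronic energy at B3LYP-D3(BJ)/def2-SVP in the gas phase.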